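`CCC[CH2:2][S:7][S@:8](C(C)(C)C)=[O:5]>>CCC[CH:2]=[S:7].CC(C)(C)[S:8][OH:5]`

`CC(C)(C)[S@@:8](=[O:5])[S:7][CH2:2]c1ccccc1>>CC(C)(C)[S:8][OH:5].c1ccc([CH:2]=[S:7])cc1`

The two reactions shown share their class: either one, taken from left to right as drawn, is a syn elimination of a thiosulfinate over five centres, giving a thiocarbonyl compound and a sulfenic acid.

One group is changed between the two structures: the propyl member has a propyl group on C2 where the phenyl member has a phenyl group. Each left-hand side is a single molecule, the thiosulfinate. In it, C2 carries H2 and a second hydrogen and is bonded to S7; S7 is bonded to S8; and S8 bears O5 and a tert-butyl group. Each right-hand side is two separate molecules. One is the thiocarbonyl compound, built around C2 and S7, with one hydrogen left on C2. The other is the sulfenic acid, in which the tert-butyl group and O5 are on S8 and the former H2 is on O5.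

Bond changes, the same for both members: H2-O5 forms. H2-C2 breaks. S7-S8 breaks. C2-S7 rises to a double bond. S8-O5 drops to a single bond.

The changed group sits directly on C2, on both sides of both reactions, so it stands on an atom whose bonds change. Its attaching atom, a ring carbon in the phenyl member and a methylene carbon in the propyl member, is bonded to C2.

One definition serves both members: right-hand side less left-hand side, taken between the separate, relaxed molecules of the two sides; a difference of 1.0 kcal/mol or less is too close to call; above that, the lower reaction energy is the more negative or less positive one; what is compared throughout is the electronic reaction energy in the gas phase; the same structures, those optimised at B3LYP-D3(BJ)/def2-SVP, are used at both levels.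

For the reaction energy at M06-2X/def2-TZVP the calculation returns 19.9 kcal/mol for the propyl member and 16.1 kcal/mol for the phenyl member; the two differ by 3.8 kcal/mol, with the phenyl member the lower.

The reaction energies at ωB97M-V/def2-TZVP are 21.3 kcal/mol (the propyl member) and 18.1 kcal/mol (the phenyl member), so that the phenyl member lies 3.2 kcal/mol lower.

The difference, the phenyl member's reaction energy less the propyl member's, is itself a reaction energy: that of a formal exchange, the phenyl member's reaction run forwards and the propyl member's run backwards.

Putting ωB97M-V/def2-TZVP in place of M06-2X/def2-TZVP shifts the propyl member's reaction energy by +1.4 kcal/mol and the phenyl member's by +2.0 kcal/mol; with its sign, the difference is -3.8 kcal/mol before and -3.2 kcal/mol after the change, 0.6 kcal/mol apart.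

From 51 reactions of this class 64 pairs were formed and counted: this change of level shifts a reaction energy by 1.5 kcal/mol and the difference within a pair by 0.4 kcal/mol, median sizes; in eight pairs out of ten the difference changes by at most 0.7 kcal/mol; a lower member is named at M06-2X/def2-TZVP in 46 pairs; at ωB97M-V/def2-TZVP that member stays lower in 41, gives way in none, and the call is too close in 5; this pair is part of that count.

Given a further pair from this class, take the difference at ωB97M-V/def2-TZVP to be its value at M06-2X/def2-TZVP: within 0.7 kcal/mol of that value eight times out of ten; the lower member stays the lower in 41 of 46 pairs that can be ranked; one reaction energy alone shifts by 1.5 kcal/mol in the median, at least double the 0.4 kcal/mol of a difference; agreement between the two settings is counted; the accuracy of either level is a separate matter.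

This pair: a change of 0.6 kcal/mol in the difference, within the 0.7 kcal/mol that covers eight pairs in ten; the ranking is the same both times: the phenyl member lies lower at M06-2X/def2-TZVP and at ωB97M-V/def2-TZVP.

How often such an estimate holds was counted on some computed cases of the class; for further cases it may hold less often.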